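`C=[C:3]1[C-:9](C)/[N+:2]1=[N:7]/C`

The bond to be broken is N2-C3, and C9-C3 rises to a double bond, in the reaction `C=[C:3]1[C-:9](C)/[N+:2]1=[N:7]/C>>C=[C:3]=[C:9](C)/[N:2]=[N:7]/C`. The steps of one class all share one pattern of changing bonds between the same elements; in this step a carbon-nitrogen bond breaks and a carbon-carbon single bond becomes a double bond; the members are steps that start from one molecule, taken from a public data set and computed anew. The class takes in which changing bonds share an atom and leaves out all else in a structure; in size the members go up to 10 non-hydrogen atoms. The reactant is a neutral molecule of seven non-hydrogen atoms, built on a three-membered ring of C3, C9 and N2. No ring atom carries a hydrogen. C3 bears a methylene group outside the ring through a double bond. C9 bears a methyl group and the formal negative charge. N2 bears the formal positive charge and a double bond to N7, and N7 in turn bears a methyl group. The two formal charges therefore stand on neighbouring ring atoms, and the two bonds named at the start share C3, the atom with the methylene group. In the step, N2-C3 breaks and the ring is lost, while C9-C3 rises to a double bond. The product is an open chain with no formal charges, an allene joined through C9 to an azo unit. In it C3 bears two double bonds, one to the methylene carbon and one to C9, C9 bears the methyl group and N2, and N2 is bonded to C9 and N7 alone.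

One level throughout, B3LYP-D3(BJ)/def2-SVP, geometries and harmonic frequencies included; 298.15 K, an ideal gas at 1 atm; in this class one molecule passes through the saddle point; each barrier is taken from the minimum at the reactant end of the path. A free energy of activation holds more than the electronic barrier: the changes in zero-point energy and thermal enthalpy, and the entropy change times minus the temperature. This step's barrier is 8.0 kcal/mol in electronic energy and 7.2 kcal/mol in free energy: a correction of -0.8 kcal/mol. Over 74 counted steps of the class: a median correction of -1.0 kcal/mol, -1.6 kcal/mol to -0.5 kcal/mol for four in five; this step's correction lies inside that range. The rule to carry over: electronic barrier less 1.0 kcal/mol gives the barrier in free energy, within 0.6 kcal/mol for at least four in five counted steps. On this step the rule predicts 7.0 kcal/mol, the calculation finds 7.2 kcal/mol, 0.2 kcal/mol away, inside the margin.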